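In `CCOC(=O)[C:6]([CH:4]=[CH2:8])=[N+:7]=[N-:5]>>CCOC(=O)[C:6]1=[CH:4][CH2:8][N:5]=[N:7]1`, C6 carries three groups: the ethyl ester group, the vinyl group made up of C4 and C8, and the diazo unit made up of N7 and N5. As drawn, N7 bears the formal positive charge and N5, the terminal nitrogen, bears the formal negative charge. C4 bears one hydrogen, and C8, the methylene end of the vinyl group, bears two. As drawn, from left to right, this step is a 1,5-electrocyclisation of a vinyldiazo compound to a 3H-pyrazole. The five atoms C8, C4, C6, N7 and N5 form an open chain with C8 and N5 at its two ends, and these ends are unbonded in the reactant. The new bond C8-N5 forms between them and closes the chain. C8-C4 and C6-N7 drop to single bonds, and C4-C6 rises to a double bond. The product `CCOC(=O)[C:6]1=[CH:4][CH2:8][N:5]=[N:7]1` is a five-membered ring without formal charges, in which C8 is a ring methylene bonded to N5, N5 is doubly bonded to N7, and C6 keeps the ester group as one end of the ring carbon-carbon double bond. Barriers from the reactant at its lowest located minimum, in electronic energy, in the gas phase, on geometries optimised at B3LYP-D3(BJ)/def2-SVP. Between B3LYP/def2-SVP and B3LYP-D3(BJ)/def2-SVP this step's barrier moves by -0.5 kcal/mol: from 29.6 kcal/mol to 29.1 kcal/mol. That move has a median of -0.3 kcal/mol in its class (65 steps computed alike) and runs from -0.7 kcal/mol to -0.1 kcal/mol in eight of ten: this step lies inside that span. In the median the class hardly moves, by -0.3 kcal/mol: what matters is the allowance; for a next step of this class computed alike, add the class's median to its barrier at B3LYP/def2-SVP and allow 0.4 kcal/mol either way for the barrier at B3LYP-D3(BJ)/def2-SVP: eight of ten or more of the counted steps lay inside. For this step the sum of 29.6 kcal/mol and the median is 29.3 kcal/mol; the barrier at B3LYP-D3(BJ)/def2-SVP is 29.1 kcal/mol, 0.2 kcal/mol away, within the allowance; without the median the distance is 0.5 kcal/mol. This step is itself among the 65 steps counted.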